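`C/[N+:2]([CH2-:4])=[CH:1]/C.C[C:5](C)=[CH:7]CC#N`

Two carbon-carbon bonds have to be made, C1-C7 and C4-C5, and the drawing shows no bond broken outright. C1-N2 drops to a single bond, and C7-C5 drops to a single bond as well. Here is the step as drawn: `C/[N+:2]([CH2-:4])=[CH:1]/C.C[C:5](C)=[CH:7]CC#N>>C[N:2]1[CH2:4][C:5](C)(C)[C@H:7](CC#N)[C@H:1]1C`. The step drawn here, read from left to right, is a 1,3-dipolar cycloaddition of an azomethine ylide to an alkene.

Take the left-hand partner first. N2 carries a methyl group and the formal plus charge, C1 carries a methyl group and a double bond to N2, and C4 is a methylene end with the formal minus charge. The other partner is an alkene: C5 holds two methyl groups, and C7 holds a hydrogen and the cyanomethyl group. So C4 has to bond to the carbon with the two methyl groups, and C1 to the carbon with the cyanomethyl group. The product is a five-membered ring with one nitrogen in it. In that ring N2 keeps its methyl group, C5 keeps both of its methyl groups, and C7 keeps the cyanomethyl group. The path in the calculation is the endo one, with cyanomethyl as the reference group.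

Now the terms for the numbers. Energies are given in electronic energy at B3LYP-D3(BJ)/def2-SVP in the gas phase and a barrier is counted from the complex of the two partners, unless something else is named. Bond orders are Wiberg bond orders in the IAO basis and charges are IAO charges.

Anyone planning to make this ring will look at the two distances that matter, C1-C7 and C4-C5. In the calculation, at 24% of the stretch of the path in which the bonds change, the electronic energy at B3LYP-D3(BJ)/def2-SVP in the gas phase is 5.8 kcal/mol above the complex of the two partners, with C1-C7 at 2.61 Å (bond order 0.14), C4-C5 at 2.63 Å (0.15).

Where does the transition state lie? The transition state is reached at 37% of the stretch of the path in which the bonds change.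

How high is it? The calculation gives a 7.0 kcal/mol barrier at B3LYP-D3(BJ)/def2-SVP in the gas phase, in electronic energy, above the complex of the two partners. Beside it stands a 9.1 kcal/mol barrier at ωB97M-V/def2-TZVP//B3LYP-D3(BJ)/def2-SVP in the gas phase, in electronic energy, above the complex of the two partners.

How far have the forming bonds come at that top? Early or late is judged here by the bond orders: on average the two forming bonds have come 26% of their way at the transition state (early under 40%, late over 60%), which makes it early; the place on the way, in per cent of the stretch, is a second measure.

Which of C4-C5 and C1-C7 has come further there? C4-C5 and C1-C7 are about equally far along at the transition state.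

And over the path as a whole, do these two bonds change together or one after the other? Along the path C4-C5 and C1-C7 change together.

The atoms to watch next are C1, C7, C4 and C5 again. Then, in the calculation, at 77% of the stretch of the path in which the bonds change, the electronic energy at B3LYP-D3(BJ)/def2-SVP in the gas phase is 17.3 kcal/mol below the complex of the two partners, with C1-C7 at 1.96 Å (bond order 0.77), C4-C5 at 1.92 Å (0.79). The path goes on beyond the point at 77% of that stretch: the energy there is still 41.9 kcal/mol above the minimum at the product end of the path. The step as a whole comes to a -59.2 kcal/mol reaction energy at B3LYP-D3(BJ)/def2-SVP in the gas phase, in electronic energy, between the minima at the two ends of the path.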